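Study note on this step. In `Cl[B:5](c1ccccc1)[Cl:3]`, B5 carries a phenyl ring and two chlorines, one labelled Cl3 and the other unlabelled. In `[CH:9]#[CH:2]`, C9 and C2 each carry one hydrogen and are joined to each other by a triple bond. Neither reactant has a formal charge on any atom. The step as drawn is `[CH:9]#[CH:2].Cl[B:5](c1ccccc1)[Cl:3]>>Cl[B:5](c1ccccc1)/[CH:9]=[CH:2]\[Cl:3]`. The step drawn here, read from left to right, is a haloboration of an alkyne, boron and the halogen adding to one side over four centres.

Now the bond changes, read off the two sides of the drawing. C9-B5 forms. C2-Cl3 forms in the same step, and B5-Cl3 breaks, with Cl3 passing from B5 to C2. The unlabelled chlorine has no bond change listed and is bonded to B5 on both sides. C9-C2 is a double bond in the product `Cl[B:5](c1ccccc1)/[CH:9]=[CH:2]\[Cl:3]`. Each end of that double bond carries one hydrogen, with boron as the other group on C9 and Cl3 as the other group on C2. In the product, B5 is bonded to C9, to the phenyl ring and to the unlabelled chlorine.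

All barriers rest on electronic energies from B3LYP-D3(BJ)/def2-SVP; each barrier stands above the separated molecules; every structure stays as optimised in the gas phase; a solvent model changes the energy alone. This step's barrier is 19.3 kcal/mol in the gas phase and 16.7 kcal/mol in a conductor-like polarizable continuum model of acetonitrile, a shift of -2.6 kcal/mol with the change of medium. Taking the 56 counted steps of the class together, a median shift of -3.3 kcal/mol is found, and a span of -5.6 kcal/mol to -1.0 kcal/mol for eight of ten; this step is one of the counted; it lies within that span. If a further step of this class is in question, to get the barrier in the conductor-like model of acetonitrile, take 3.3 kcal/mol off the one in the gas phase; the margin on that is 2.3 kcal/mol, the farthest that the span runs from its median; that margin is on the change of medium alone; the margin of this class is larger than half of its median shift (2.3 kcal/mol against 3.3 kcal/mol): in eight of ten counted steps the barrier shifts the same way, by -5.6 kcal/mol at one end and -1.0 kcal/mol at the other. With this step's own numbers the rule reads 19.3 kcal/mol less 3.3 kcal/mol, or 16.0 kcal/mol; the barrier computed in the conductor-like model of acetonitrile is 16.7 kcal/mol, and that leaves 0.7 kcal/mol, inside the margin; the barrier in the gas phase, left as it is, lies 2.6 kcal/mol from the value computed in the conductor-like model of acetonitrile.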